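Start with what the drawing shows. The nitrile oxide `C=C[C:8]#[N+:2][O-:1]` carries a vinyl group on C8, and O1 sits at its other end. Its partner is one of two alkenes, `O=C/[CH:7]=[CH:3]/C(F)(F)F` or `O=C/[CH:7]=[CH:3]/Cl`. Both have an aldehyde group on C7. The one change is the group on C3: trifluoromethyl in one member, chloro in the other. That group stands directly on a reacting atom. C8-C3 forms, O1-C7 forms, and the products `C=CC1=NO[C@@H](C=O)[C@@H]1C(F)(F)F` and `C=CC1=NO[C@@H](C=O)[C@@H]1Cl` each hold a ring of five atoms.

The forecaster reasoned that the trifluoromethyl group would be a strong acceptor with no lone pairs to push back. That group should strengthen the charge-transfer interaction. Chlorine should withdraw as well, but its lone pairs would partly cancel that pull. On electronics alone the trifluoromethyl member should react somewhat more readily. The trifluoromethyl group would also be the larger group, on the very carbon that bends as C8 comes in. Moving three fluorine atoms aside should cost distortion energy that a single chlorine atom would not demand. The forecaster concluded that this penalty would outweigh the electronic advantage. It expected the chloro member to have the lower barrier and guessed a figure for the gap.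

Unless something else is named, an energy here is an electronic energy at ωB97M-V/def2-TZVP on geometries from B3LYP-D3(BJ)/def2-SVP in the gas phase, and a barrier is counted from the separated molecules. On the direction of the change, the blind forecast that the chloro member would have the lower barrier does not hold: the barrier in electronic energy above the separated molecules at ωB97M-V/def2-TZVP//B3LYP-D3(BJ)/def2-SVP in the gas phase for the trifluoromethyl member, 10.1 kcal/mol, is lower than that for the chloro member, 13.6 kcal/mol. The blind forecast of 1.5 kcal/mol for the gap by which the chloro member would lie below the other, both barriers taken in electronic energy above the separated molecules at ωB97M-V/def2-TZVP//B3LYP-D3(BJ)/def2-SVP in the gas phase, came out 5.0 kcal/mol too large. In the calculation, the barrier in electronic energy above the separated molecules at ωB97M-V/def2-TZVP//B3LYP-D3(BJ)/def2-SVP in the gas phase of the chloro member lies 3.5 kcal/mol above that of the trifluoromethyl member. A second pair of barriers comes from the geometry optimisation itself, where the barrier in electronic energy above the separated molecules at B3LYP-D3(BJ)/def2-SVP in the gas phase for the trifluoromethyl member, 4.3 kcal/mol, is lower than that for the chloro member, 8.2 kcal/mol. Where the step ends, the reaction energy in electronic energy between the separate, relaxed molecules of the two sides at ωB97M-V/def2-TZVP//B3LYP-D3(BJ)/def2-SVP in the gas phase for the trifluoromethyl member, -47.0 kcal/mol, and that for the chloro member, -46.2 kcal/mol, are about the same.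

How far have the new bonds come at the transition state? By bond order is meant the Wiberg bond order in the IAO basis, at B3LYP-D3(BJ)/def2-SVP, and the two members are about the same in the share of its change in bond order that C8-C3 has made and the share of its change in bond order that O1-C7 has made, all at the transition state. The transition state is early in both members.

The varied group sits on C3. The bond to ask about next is C8-C3, and C8-C3 at the transition state of the trifluoromethyl member, 2.17 Å, is longer than that bond at the transition state of the chloro member, 2.09 Å. The partner bond at the aldehyde-bearing carbon is O1-C7, and O1-C7 at the transition state of the trifluoromethyl member, 2.31 Å, is shorter than that bond at the transition state of the chloro member, 2.35 Å.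

Does the C8-C3 distance at the transition state go along with the barrier in this pair?

In this pair the lower barrier in electronic energy above the separated molecules at ωB97M-V/def2-TZVP//B3LYP-D3(BJ)/def2-SVP in the gas phase goes with the longer C8-C3 distance at the transition state.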